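`CC(C)C[C-:4]([CH:5]=[CH2:2])[N+:8](C)=[CH2:7]`

How much of the new C7-C2 bond exists by the time this molecule reaches its transition state? Here is the step you have to read: `CC(C)C[C-:4]([CH:5]=[CH2:2])[N+:8](C)=[CH2:7]>>CC(C)C[C:4]1=[CH:5][CH2:2][CH2:7][N:8]1C`. As drawn, from left to right, this step is a 1,5-electrocyclisation of a C-vinyl azomethine ylide.

Start with the left side, atom by atom. C4 carries the formal negative charge and has three neighbours: the isobutyl group, C5 and N8. N8 carries the formal positive charge, a methyl group and a double bond to the methylene end C7. C2 is the methylene end of the vinyl group. Now look at the right side, and you find a five-membered ring with one nitrogen in it. Which bond is new? C7-C2 forms, and no bond breaks outright as drawn. Around it, C5-C2 drops to a single bond, N8-C7 drops to a single bond, and C4-C5 rises to a double bond. The isobutyl group stays on C4, next to the reacting atoms.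

So you have some questions to settle. Do the two methylene ends carry different charges, and what happens to those charges on the way to the transition state? How far apart are the ends at that point, and how much has each bond changed?

Before any answer, a word on terms: by bond order is meant the Wiberg bond order in the IAO basis, by charge the IAO charge, at B3LYP-D3(BJ)/def2-SVP. Take the charges. At one end you meet C7 with a charge of -0.33 e at the reactant end of the path and C7 with a charge of -0.27 e at the transition state. At the other end you meet C2 with a charge of -0.36 e at the reactant end of the path and C2 with a charge of -0.35 e at the transition state.

Now the distance between the two ends. The optimised structure has C7-C2 at 2.47 Å, set against C7-C2 at 1.54 Å at the product end of the path. How much bond is there at that distance? The calculation has a bond order of 0.43 for C7-C2 at the transition state, and C7-C2 stands at 30% of its change in bond order. What of the bonds around it? Beside the new bond stand a bond order of 1.46 for C4-C5, a bond order of 1.29 for N8-C7 and a bond order of 1.47 for C5-C2. So where on the path are you? The transition state is early, and along the path the bonds change in one stage.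

Only now comes the energy. For the figures that remain, unless something else is named, an energy here is an electronic energy at ωB97M-V/def2-TZVP on geometries from B3LYP-D3(BJ)/def2-SVP in the gas phase, and a barrier is counted from the reactant at its lowest located minimum. How high is the climb? The calculation gives a 9.8 kcal/mol barrier in electronic energy above the reactant at its lowest located minimum at ωB97M-V/def2-TZVP//B3LYP-D3(BJ)/def2-SVP in the gas phase. And where does the step end? It ends with a reaction energy of -47.1 kcal/mol in electronic energy between the separate, relaxed molecules of the two sides at ωB97M-V/def2-TZVP//B3LYP-D3(BJ)/def2-SVP in the gas phase.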